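`Clc1cccc([C@H:8]([CH:5]=[CH2:3])[S:1][C:9]#[N:4])c1`

What is meant by the barrier of this one step, and which numbers can be quoted for its single saddle point?

The ring in which the bonds change is made of six reacting atoms at the transition state, namely S1, C9, N4, C3, C5 and C8, and all of them can be found in the reaction `Clc1cccc([C@H:8]([CH:5]=[CH2:3])[S:1][C:9]#[N:4])c1>>Clc1cccc(/[CH:8]=[CH:5]/[CH2:3][N:4]=[C:9]=[S:1])c1`. On the left, C8 carries the chlorine-bearing aryl ring, a vinyl group made of C5 and C3, and S1. S1 is joined to C9, and C9 is triply bonded to N4. On the right, the chain runs from C8 through C5 and C3 to N4, then on to C9 and S1. Reading across the arrow, N4-C3 forms and S1-C8 breaks in the same step. C9-S1 rises to a double bond and C8-C5 rises to a double bond. C5-C3 drops to a single bond. N4-C9 ends as a double bond.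

The step drawn here, read from left to right, is a [3,3]-sigmatropic rearrangement of an allylic cyanate or thiocyanate to an isocyanate or isothiocyanate.

Three questions remain open. How high does the saddle point stand above the reactant? How does that height respond when only the level of theory changes? Where does the step end in energy?

Read every energy as electronic energy at ωB97M-V/def2-TZVP on geometries from B3LYP-D3(BJ)/def2-SVP in the gas phase unless the sentence names something else, and every barrier as measured from the reactant at its lowest located minimum.

On that footing, the saddle point carries a 22.7 kcal/mol barrier in electronic energy above the reactant at its lowest located minimum at ωB97M-V/def2-TZVP//B3LYP-D3(BJ)/def2-SVP in the gas phase.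

Now the geometries stay fixed and only the level of theory changes. Level after level on the same structures (the saddle point and the minima on both sides, from B3LYP-D3(BJ)/def2-SVP), the barrier in electronic energy above the reactant at its lowest located minimum in the gas phase reads 12.3 kcal/mol at B3LYP-D3(BJ)/def2-SVP, 11.4 kcal/mol at B3LYP-D3(BJ)/6-31G(d), 21.2 kcal/mol at M06-2X/6-311+G(d,p), 20.5 kcal/mol at M06-2X/6-31G(d) and 22.7 kcal/mol at ωB97M-V/def2-TZVP.

Each of these values can be set against the level on which the geometries were optimised. The first comparison stays with the functional of the geometries and changes the basis set: set against B3LYP-D3(BJ)/def2-SVP, B3LYP-D3(BJ)/6-31G(d)//B3LYP-D3(BJ)/def2-SVP moves the barrier, counted from the reactant at its lowest located minimum, by 0.9 kcal/mol, which counts as about the same, both in electronic energy in the gas phase.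

The next two comparisons change the functional as well. Set against B3LYP-D3(BJ)/def2-SVP, M06-2X/6-311+G(d,p)//B3LYP-D3(BJ)/def2-SVP raises the barrier, counted from the reactant at its lowest located minimum, by 8.9 kcal/mol, both in electronic energy in the gas phase. In the remaining pairing, set against B3LYP-D3(BJ)/def2-SVP, M06-2X/6-31G(d)//B3LYP-D3(BJ)/def2-SVP raises the barrier, counted from the reactant at its lowest located minimum, by 8.2 kcal/mol, both in electronic energy in the gas phase.

Each barrier quoted here belongs to the same saddle point, and each is tied to the level named beside it.

The last question concerns the far end of the path, where the isothiocyanate stands. The step has a reaction energy of -16.2 kcal/mol in electronic energy between the minima at the two ends of the path at B3LYP-D3(BJ)/def2-SVP in the gas phase. The reaction shows a reaction energy of -7.1 kcal/mol in electronic energy between the minima at the two ends of the path at ωB97M-V/def2-TZVP//B3LYP-D3(BJ)/def2-SVP in the gas phase.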